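Look at the molecule with me: `C[C:7]1(C)[C:2](=O)[O:1][C@H:5]1c1ccccc1Cl`. What sits where? The molecule holds a four-membered ring with an ester group built into it. Going round it you meet C2, O1, C5 and C7. C2 carries the carbonyl oxygen, C5 carries a hydrogen and a phenyl ring whose chlorine stands ortho to C5, and C7 carries two methyl groups.

How can such a ring come apart? A ring of four can be cut across in two ways, each taking out one pair of opposite bonds. One path is the loss of a ketene: C7-C5 and O1-C2 break, while C7-C2 and C5-O1 each rise to a double bond. The ketene takes C2 and C7, and the aldehyde keeps C5 and O1. Written out, that is `C[C:7]1(C)[C:2](=O)[O:1][C@H:5]1c1ccccc1Cl>>C[C:7](C)=[C:2]=O.Clc1ccccc1[CH:5]=[O:1]`. The rival path is the loss of carbon dioxide: C7-C2 and C5-O1 break, while C7-C5 and O1-C2 each rise to a double bond. Here C2 and O1 leave as carbon dioxide, and the alkene keeps C7 and C5, as in `C[C:7]1(C)[C:2](=O)[O:1][C@@H:5]1c1ccccc1Cl>>C[C:7](C)=[CH:5]c1ccccc1Cl.O=[C:2]=[O:1]`. The reactants drawn for the two paths are mirror images, but either enantiomer can take either path.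

What would you expect from the structures alone? The forecaster pictured the loss of carbon dioxide as stretching C5-O1 at the outset, with C5 a benzylic cation that the aryl ring would support. On the ketene path the forecaster expected an oxocarbenium at C5, paired with negative charge on an enolate fragment at C7. The two methyl groups on C7 should do little to help that negative charge. They should also support the new alkene on the other path. The forecaster argued that carbon dioxide would be far more stable than a ketene. The forecaster expected that the loss of carbon dioxide would have the lower barrier, and it guessed a definite size for the gap.

What follows is electronic energy at ωB97M-V/def2-TZVP on geometries from B3LYP-D3(BJ)/def2-SVP in the gas phase wherever nothing else is named, with each barrier counted from the reactant at its lowest located minimum. On the order of the two paths, the blind forecast that the loss of carbon dioxide path would have the lower barrier holds: the barrier in electronic energy above the reactant at its lowest located minimum at ωB97M-V/def2-TZVP//B3LYP-D3(BJ)/def2-SVP in the gas phase on the loss of carbon dioxide path, 46.6 kcal/mol, is lower than that on the loss of a ketene path, 59.9 kcal/mol. The blind forecast of 5.0 kcal/mol for the gap by which the loss of carbon dioxide path would lie below the other, both barriers taken in electronic energy above the reactant at its lowest located minimum at ωB97M-V/def2-TZVP//B3LYP-D3(BJ)/def2-SVP in the gas phase, came out 8.3 kcal/mol too small.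

Now walk each path to its transition state, and take bond order as your gauge: by bond order is meant the Wiberg bond order in the IAO basis, at B3LYP-D3(BJ)/def2-SVP. Start with the ketene path, where C7-C5 and O1-C2 are the bonds to watch. C7-C5 stands at 71% of its change in bond order at the transition state of the loss of a ketene path, and O1-C2 stands at 65% of its change in bond order. As a pair, the two breaking bonds have made 68% of their change in bond order on average. The same structure has a synchronicity of 0.96 at the transition state of the loss of a ketene path, and the transition state of the loss of a ketene path is late.

What about the path to carbon dioxide? Here the bonds to watch are C7-C2 and C5-O1. C7-C2 stands at 35% of its change in bond order at the transition state of the loss of carbon dioxide path, and C5-O1 stands at 81% of its change in bond order. C5-O1 is further along than C7-C2 at the transition state of the loss of carbon dioxide path. The two breaking bonds have made 58% of their change in bond order on average at the transition state of the loss of carbon dioxide path. This structure has a synchronicity of 0.60 at the transition state of the loss of carbon dioxide path, and the transition state of the loss of carbon dioxide path is central.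

What is the verdict on the two barriers? The loss of carbon dioxide path is favoured over the loss of a ketene path, of the paths computed, and the barrier in electronic energy above the reactant at its lowest located minimum at ωB97M-V/def2-TZVP//B3LYP-D3(BJ)/def2-SVP in the gas phase of the loss of carbon dioxide path lies 13.3 kcal/mol below that of the loss of a ketene path.

Now set the two transition states side by side. How far have the breaking bonds come on each? The mean share of their change in bond order that the two breaking bonds have made at the transition state of the loss of carbon dioxide path, 58%, is smaller than that at the transition state of the loss of a ketene path, 68%. And the synchronicity? The synchronicity at the transition state of the loss of carbon dioxide path, 0.60, is smaller than that at the transition state of the loss of a ketene path, 0.96. What about the far end of each path, the separate products? The reaction energy in electronic energy between the separate, relaxed molecules of the two sides at ωB97M-V/def2-TZVP//B3LYP-D3(BJ)/def2-SVP in the gas phase on the loss of carbon dioxide path, -7.3 kcal/mol, is lower than that on the loss of a ketene path, 37.7 kcal/mol. One last look, then, at the barriers from the method that supplied the geometries: the barrier in electronic energy above the reactant at its lowest located minimum at B3LYP-D3(BJ)/def2-SVP in the gas phase on the loss of carbon dioxide path, 40.3 kcal/mol, is lower than that on the loss of a ketene path, 53.4 kcal/mol.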